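What changes at the bonds of the nitro compound drawn here, and what barrier does the calculation give for that change? The reactant `[O:2]=[N+:6]([O-:3])[C:9]1(c2ccco2)CCCCC[CH2:8]1` is a cycloheptane. One ring carbon, C9, carries two groups beside its two ring neighbours: a nitro group, bonded through N6, and a furyl group, bonded through the furan carbon next to the furan oxygen. C9 bears no hydrogen. Its ring neighbour C8 is a methylene carbon that bears H8 and a second hydrogen. In the nitro group, N6 carries the formal positive charge and has a double bond to O2 and a single bond to O3, and O3 carries the formal negative charge. The reaction as drawn is `c1coc([C:9]2([N+:6](=[O:2])[O-:3])CCCCC[CH2:8]2)c1>>[O:2]=[N:6][OH:3].c1coc([C:9]2=[CH:8]CCCCC2)c1`. The step drawn here, read from left to right, is a five-centre loss of nitrous acid from a nitroalkane. H8 changes partner: H8-C8 breaks and H8-O3 forms. C9-N6 breaks in the same step, which takes the nitro group off the ring. C8-C9 rises to a double bond in the ring product `[CH:8]1=[C:9](c2ccco2)CCCCC1`, a cycloheptene whose C9 bears the furyl group and whose C8 bears one hydrogen. The second product is nitrous acid `[O:2]=[N:6][OH:3]`, in which N6 and O3 carry no formal charge and O3 bears the former H8. Geometries from B3LYP-D3(BJ)/def2-SVP; on them electronic energies in the gas phase, barriers from the reactant at its lowest located minimum. Between B3LYP-D3(BJ)/def2-SVP and ωB97M-V/def2-TZVP this step's barrier moves by +6.2 kcal/mol: from 32.2 kcal/mol to 38.4 kcal/mol. Over 94 steps of the class, computed alike, that change has a median of +3.1 kcal/mol; its middle eight tenths run from +2.5 kcal/mol to +4.5 kcal/mol: this step lies over the upper end of that span. For a next step of this class computed alike, add the class's median to its barrier at B3LYP-D3(BJ)/def2-SVP and allow 1.4 kcal/mol either way for the barrier at ωB97M-V/def2-TZVP: in eight of ten cases or more a counted step stayed within the allowance. With no median added, this step's two barriers, 32.2 kcal/mol and 38.4 kcal/mol, are 6.2 kcal/mol apart; the sum with the median, 35.3 kcal/mol, is 3.1 kcal/mol off, outside the allowance. This step is itself among the 94 steps counted.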